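`CC/[N:6]=[C:3](\C)[N:8](COC)[C:5](C)=O>>CC[N:6](/[C:3](C)=[N:8]/COC)[C:5](C)=O`

`CC/[N:6]=[C:3](\C)[N:8](C1CC1)[C:5](C)=O>>CC[N:6](/[C:3](C)=[N:8]/C1CC1)[C:5](C)=O`

The pair shown is made of two reactions of a single class: from left to right as drawn, a 1,3-shift of an acyl group between the two nitrogens of an amidine each time.

The methoxymethyl member and the cyclopropyl member share one amidine frame: C3 carries a methyl group and stands between N6, which carries an ethyl group, and N8. On the left-hand side of each reaction stands the isomer with the acetyl group on N8; on the right-hand side stands the isomer with the acetyl group on N6. In both reactions, the right-hand side has the new bond C5-N6, and C5-N8 is lost. N8-C3 rises to a double bond, and C3-N6 drops to a single bond. The one group that is changed is the remaining substituent on N8. In the methoxymethyl member it is a methoxymethyl group, bonded through its methylene carbon, with an ether oxygen one carbon away from N8. In the cyclopropyl member it is a three-membered carbon ring, bonded through one ring carbon. On both sides of each reaction, this group sits directly on N8, an atom whose bonds change. On the left-hand side it stands next to C3 and C5, with N6 beyond C3. On the right-hand side it stands next to C3, with N6 beyond C3 and C5 beyond N6.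

Neither kind of energy has structures of its own: structures and harmonic frequencies are those of B3LYP-D3(BJ)/def2-SVP; only the kind of energy changes; level and medium stay B3LYP-D3(BJ)/def2-SVP and the gas phase; both reaction energies are defined alike: the difference between the reactant and the product, each at its lowest located minimum, with the left-hand side subtracted; reaction energies are ranked with their signs, the more negative being the lower, and not ranked at 1.0 kcal/mol or less apart; free energy is meant at 298.15 K, with each molecule as an ideal gas at 1 atm.

In electronic energy the methoxymethyl member shows a reaction energy of 2.2 kcal/mol, the cyclopropyl member one of -3.9 kcal/mol: the cyclopropyl member is lower in reaction energy by 6.1 kcal/mol.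

The methoxymethyl member's reaction energy in free energy amounts to 1.6 kcal/mol, the cyclopropyl member's to -2.6 kcal/mol; the difference comes to 4.2 kcal/mol, and the lower value belongs to the cyclopropyl member.

The difference, the cyclopropyl member's reaction energy less the methoxymethyl member's, is what a formal exchange would cost or give: the cyclopropyl member's reaction forwards together with the methoxymethyl member's backwards.

As the kind of energy changes, the methoxymethyl member's reaction energy shifts by -0.6 kcal/mol, the cyclopropyl member's by +1.3 kcal/mol; the difference between the two changes by 1.9 kcal/mol, from -6.1 kcal/mol to -4.2 kcal/mol.

From 62 reactions of this class 68 pairs were formed and counted: a reaction energy shifts by 0.4 kcal/mol in the median, a difference by 0.5 kcal/mol (sizes only); eight in ten differences change by 0.9 kcal/mol at most; ranking is possible in electronic energy for 41 pairs: in free energy the ranking comes out the same in 34, opposite in none, too close to call in 7; this pair is part of that count.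

Given a further pair from this class, estimate the difference in free energy by the one in electronic energy; eight times out of ten the two lie within 0.9 kcal/mol; the ranking is kept in 34 of 41 ranked pairs; single reaction energies are shifted no more than differences in this class: 0.4 kcal/mol against 0.5 kcal/mol in the median; the counts compare one setting with the other and give no verdict on the harmonic treatment.

The rule, applied to this pair, misses by 1.9 kcal/mol, outside the 0.9 kcal/mol allowed; and the cyclopropyl member keeps the lower reaction energy from electronic energy to free energy.

How often such an estimate holds was counted on some computed cases of the class; for further cases it may hold less often.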